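How much of this step can be worked out from the drawing alone, before any calculation?

Take a forecaster who was handed the structures, the bonds that change, the level of theory and the medium. That is what it could see. Every energy, distance and charge of the calculation stayed hidden from it. The step as drawn is `C[C:6]#[N+:8][CH2-:3].C[C:2]#[C:9]c1cccc(Cl)c1>>C[C:6]1=[N:8][CH2:3][C:9](c2cccc(Cl)c2)=[C:2]1C`. The step drawn here, read from left to right, is a 1,3-dipolar cycloaddition of a nitrile ylide to an alkyne. Partner A is `[CH2-:3][N+:8]#[C:6]C`, which bears C3, C6 and N8, and partner B is `C[C:2]#[C:9]c1cccc(Cl)c1`, which bears C2 and C9.

Read the drawing atom by atom. In partner A, C6 carries a methyl group and is triple-bonded to N8. N8 bears a formal positive charge, and the methylene carbon C3 bears a formal negative charge. In partner B, C2 and C9 are joined by a triple bond, with a methyl group on C2 and a chlorophenyl ring on C9, the chlorine standing in the meta position. Two new bonds are drawn: C6-C2 and C3-C9. On the product side, C2-C9 is drawn as a double bond, and N8 is double-bonded to C6. The product is a five-membered ring that holds one nitrogen.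

From here the forecaster reasoned toward a barrier. It thought that nitrile ylides were among the most reactive dipoles. It pictured a high-lying occupied orbital concentrated on C3, probably the wrong end, since in a simple nitrile ylide that orbital is usually largest on the nitrile carbon, C6. It judged partner B to be weakly polarized. The forecaster concluded that the barrier above the complex of the two partners should be low.

The two new bonds came next. The forecaster took C3 for the nucleophilic end of the dipole, probably wrongly, as in a simple nitrile ylide that end is usually C6, and so reasoned that C3 should lead. It argued, mistakenly, that the aryl ring on C9 could delocalize the charge developing as C3 bonded to C9; that charge would build on C2, where the ring cannot delocalize it. On the same reasoning, the forecaster expected the bond from C2 to C6 to lag, since C2 carried a methyl group alone. The forecaster expected C3-C9 to be clearly shorter than C6-C2 at the transition state.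

Then came the position of that transition state. The forecaster reasoned that the dipole was high in energy and that the addition was strongly exothermic. It concluded that the transition state should come early.

Now to the calculation. The optimised saddle point has a single imaginary frequency of 307i cm-1. The path runs in one stage. Look at the motion itself: C6-C2 makes up 46% of the stretching of the two forming bonds in the imaginary mode, and C3-C9 makes up 54% of the stretching of the two forming bonds in the imaginary mode.

Start with the bond between the two methyl-bearing carbons. The calculated structure has a C6-C2 distance of 2.35 Å at the transition state. The forecast of 2.55 Å for C6-C2 came out 0.20 Å too long. The bond from the methylene carbon to the aryl-bearing carbon comes next, with a C3-C9 distance of 2.60 Å. The forecast of 2.25 Å for C3-C9 came out 0.35 Å too short. C3-C9 at the transition state, 2.60 Å, is longer than C6-C2, 2.35 Å. The closed ring has a C6-C2 distance of 1.48 Å at the product end of the path and a C3-C9 distance of 1.51 Å.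

How far have the bonds come at the saddle point? Charges are IAO charges and bond orders are Wiberg bond orders in the IAO basis, at B3LYP-D3(BJ)/def2-SVP. The forming bonds carry a bond order of 0.23 for C6-C2 at the transition state and a bond order of 0.16 for C3-C9. Their neighbours from the reactants carry a bond order of 2.51 for C2-C9 and a bond order of 1.49 for C3-N8. C6-C2 has covered 22% of the way to its product bond order, and C3-C9 has covered 16% of the way to its product bond order. The two forming bonds have made 19% of their change in bond order on average. The blind forecast that the transition state would be early holds: this is an early transition state.

What remains is the energy, along with the orbitals and the flow of electrons. Energies are given in free energy (low modes after Grimme, 1 atm) at ωB97M-V/def2-TZVP//B3LYP-D3(BJ)/def2-SVP in the gas phase, unless something else is named, and a barrier is counted from the complex of the two partners. Start from the frontier orbitals. The gap from the HOMO of partner A to the LUMO of partner B at B3LYP-D3(BJ)/def2-SVP, 4.2 eV, is smaller than the gap from the HOMO of partner B to the LUMO of partner A at B3LYP-D3(BJ)/def2-SVP, 6.3 eV. Electron density moves between the partners: partner A has given up 0.16 e of charge at the transition state, and partner B has taken up 0.16 e of charge at the transition state.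

Reaching the saddle point also costs distortion of each partner: the electronic distortion energy of partner A at B3LYP-D3(BJ)/def2-SVP in the gas phase, 9.3 kcal/mol, is larger than that of partner B, 7.8 kcal/mol. Against that cost stands an electronic interaction energy of -11.1 kcal/mol between the two distorted partners at the transition state at B3LYP-D3(BJ)/def2-SVP in the gas phase. The 9.3 kcal/mol of electronic energy to distort partner A, the 7.8 kcal/mol of electronic energy to distort partner B and the electronic interaction energy of -11.1 kcal/mol between them add up to the barrier of 6.0 kcal/mol in electronic energy above the separated molecules at B3LYP-D3(BJ)/def2-SVP in the gas phase. Beyond the saddle point, the path ends with a reaction energy in free energy (low modes after Grimme, 1 atm) between the minima at the two ends of the path at ωB97M-V/def2-TZVP//B3LYP-D3(BJ)/def2-SVP in the gas phase that comes to -82.6 kcal/mol. For the climb itself, the calculation gives a 15.1 kcal/mol barrier in free energy (low modes after Grimme, 1 atm) above the complex of the two partners at ωB97M-V/def2-TZVP//B3LYP-D3(BJ)/def2-SVP in the gas phase. The blind forecast of 10.0 kcal/mol for the barrier in free energy (low modes after Grimme, 1 atm) above the complex of the two partners at ωB97M-V/def2-TZVP//B3LYP-D3(BJ)/def2-SVP in the gas phase came out 5.1 kcal/mol too low.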